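`C=CC[N+:8](=[CH2:3])[O-:2].C[C:5]#[CH:7]>>C=CC[N:8]1[CH2:3][CH:7]=[C:5](C)[O:2]1`

`C=CC[N+:8](=[CH2:3])[O-:2].CO[C:5]#[CH:7]>>C=CC[N:8]1[CH2:3][CH:7]=[C:5](OC)[O:2]1`

Read from left to right, both reactions drawn here are of one class: each is a 1,3-dipolar cycloaddition of a nitrone to an alkyne.

The single change between the two structures: the group on C5 of the alkyne, a methyl group in the methyl member, a methoxy group in the methoxy member. The nitrone is the same molecule in both: N8 carries the positive formal charge, an allyl chain, O2 with the negative formal charge, and a double bond to the methylene carbon C3. In the alkyne, C5 and C7 are joined by a triple bond, and C7 is the terminal carbon, bearing hydrogen. For both members, two bonds form: C3-C7 and O2-C5. No bond breaks as drawn. C3-N8 drops to a single bond, and C7-C5 becomes a double bond. The changed group is attached directly to C5, which gains a bond to O2, so it stands on a reacting atom. In the methoxy member, its oxygen is the atom on C5, with its methyl beyond that. The allyl chain on N8 stays as drawn. Products: neutral five-membered rings, running N8, C3, C7, C5, O2, with O2 bonded back to N8 and a double bond between C7 and C5. C5 keeps the methyl group in one product, the methoxy group in the other.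

The geometries come from the gas phase for both media; both members' barriers are counted from the separated molecules; the kind of energy and the level stay the same throughout: electronic energy, at B3LYP-D3(BJ)/def2-SVP; gaps of 1.0 kcal/mol or less are left uncalled.

In the gas phase one finds a barrier of 7.7 kcal/mol for the methyl member and of 5.0 kcal/mol for the methoxy member; the gap is 2.7 kcal/mol, and the lower barrier is the methoxy member's.

The methyl member's barrier stands at 9.9 kcal/mol and the methoxy member's at 7.5 kcal/mol in a conductor-like polarizable continuum model of toluene: the methoxy member has the lower barrier, by 2.4 kcal/mol.

Set against the gas phase, the conductor-like model of toluene moves the methyl member's barrier by +2.2 kcal/mol and the methoxy member's by +2.5 kcal/mol; the methoxy member's barrier less the methyl member's makes a gap of -2.7 kcal/mol before the change and of -2.4 kcal/mol after, a move of 0.3 kcal/mol.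

Across 266 counted pairs of 274 reactions in this class, a single barrier moves by a median of 2.2 kcal/mol, the gap of a pair by a median of 0.2 kcal/mol, signs left aside; eight of ten gaps stay within 0.4 kcal/mol; where the gap is called in the gas phase, in 183 pairs, the order holds in the conductor-like model of toluene in 173, turns in none and is too close to call in 10; this pair is among those counted.

With a further pair of the class in view, the estimate of the gap in the conductor-like model of toluene is the gap in the gas phase, to within 0.4 kcal/mol in eight cases of ten; the barriers themselves move at least twice as far: 2.2 kcal/mol in the median against 0.2 kcal/mol; none of these numbers says how accurate the continuum model is.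

For this pair the gap's move is 0.3 kcal/mol: within the 0.4 kcal/mol that covers eight cases of ten; the methoxy member has the lower barrier in the gas phase and in the conductor-like model of toluene alike: the order holds.

How often such an estimate holds was counted on some computed cases of the class; for further cases it may hold less often.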